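Let us start with what is drawn. The diene `[CH2:2]=[CH:3]/[CH:8]=[CH:6]\Cl` carries a chlorine on its terminus C6, while the other terminus, C2, is a plain methylene end. The partner `N#C/[CH:1]=[CH:4]/Cl` has a cyano group on C1 and a chlorine on C4. The new bonds C2-C4 and C6-C1 close a ring, and we end at `N#C[C@H]1[C@H](Cl)CC=C[C@@H]1Cl`, where the cyano-bearing carbon stands between the two chlorine-bearing carbons. At the transition state the reacting atoms form a ring of six atoms, and the arrangement is endo.

What would one expect from the structures alone? The forecaster reasoned that the cyano group should pull electron density out of the alkene and ease the pairing with the diene. It thought that the chlorine on C4 would help hardly at all. The forecaster argued that the chlorine on C6 should make the reactive shape of the diene costly to reach. It reasoned that the substituted ends C6 and C1 would meet at one forming bond, so the climb was expected to exceed that of a plain diene with a cyano-bearing alkene. For the reaction energy, the forecaster expected a strong gain from trading two pi bonds for two sigma bonds, and it thought that three neighbouring substituents in the product would trim that gain.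

Now we need a convention: barriers are counted from the separated molecules; unless something else is named they are given in electronic energy, in the gas phase, at ωB97M-V/def2-TZVP//B3LYP-D3(BJ)/def2-SVP. For this saddle point the calculation finds a 26.3 kcal/mol barrier in electronic energy above the separated molecules at ωB97M-V/def2-TZVP//B3LYP-D3(BJ)/def2-SVP in the gas phase. On the height of the climb: the blind forecast of 24.0 kcal/mol for the barrier in electronic energy above the separated molecules at ωB97M-V/def2-TZVP//B3LYP-D3(BJ)/def2-SVP in the gas phase was 2.3 kcal/mol too low. Across the whole step we have a -46.4 kcal/mol reaction energy in electronic energy between the separate, relaxed molecules of the two sides at ωB97M-V/def2-TZVP//B3LYP-D3(BJ)/def2-SVP in the gas phase. The blind forecast of -36.0 kcal/mol for the reaction energy in electronic energy between the separate, relaxed molecules of the two sides at ωB97M-V/def2-TZVP//B3LYP-D3(BJ)/def2-SVP in the gas phase was 10.4 kcal/mol too high.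

The same saddle point can be quoted in other kinds of energy, and we walk through them in turn. Starting with the vibrations, going from electronic energy to electronic energy with zero-point energy at B3LYP-D3(BJ)/def2-SVP in the gas phase raises the barrier, counted from the separated molecules, by 1.7 kcal/mol. One rung on, going from electronic energy to enthalpy at B3LYP-D3(BJ)/def2-SVP in the gas phase moves the barrier, counted from the separated molecules, by 0.8 kcal/mol, which counts as about the same. The free energy of activation is the free energy of the transition state minus that of the starting molecules, with thermal and entropic terms included at a chosen temperature and standard state. For that quantity, going from electronic energy to free energy (harmonic, 1 atm) at B3LYP-D3(BJ)/def2-SVP in the gas phase raises the barrier, counted from the separated molecules, by 15.2 kcal/mol. With the other handling of the soft vibrations, going from electronic energy to free energy (low modes after Grimme, 1 atm) at B3LYP-D3(BJ)/def2-SVP in the gas phase raises the barrier, counted from the separated molecules, by 15.6 kcal/mol. Changing the standard state as well, we arrive at a 40.0 kcal/mol barrier in free energy (low modes after Grimme, 1 M) above the separated molecules at ωB97M-V/def2-TZVP//B3LYP-D3(BJ)/def2-SVP in the gas phase.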